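`C[Si](C)(C)[C:7]1=[N:9][C@H:6](C)[CH2:5]1>>C[Si](C)(C)[C:7](=[CH2:5])/[N:9]=[CH:6]\C`

`C[C@@H:6]1[CH2:5][C:7](c2c(F)c(F)c(F)c(F)c2F)=[N:9]1>>C/[CH:6]=[N:9]\[C:7](c1c(F)c(F)c(F)c(F)c1F)=[CH2:5]`

Taken from left to right as drawn, the one reaction is a four-electron ring opening of a 1-azetine and so is the other.

Both reactions share one core: a four-membered ring of C5, C6, N9 and C7, with a methyl group on C6. On the left-hand side, C7 and N9 are joined by a double bond, and the single bonds N9-C6, C6-C5 and C5-C7 close the ring. On the right-hand side stands an open chain of the same four atoms, in the sequence C5, C7, N9, C6. Its one end is C5, a terminal methylene carbon, and its other end is C6, which carries the methyl group and one hydrogen. In both members, the C5-C6 bond breaks. C5-C7 rises to a double bond, N9-C6 rises to a double bond, and C7-N9 drops to a single bond.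

The one group that changes is the substituent on C7. In the trimethylsilyl member, C7 carries a silicon atom bearing three methyl groups. In the pentafluorophenyl member, C7 carries a six-membered carbon ring with five fluorine atoms, bonded through its remaining ring carbon. On both sides of each reaction, the group stands on C7, an atom whose bonds to C5 and N9 change. C7 is next to C5, one end of the broken C5-C6 bond.

For both members the reaction energy is taken between the reactant and the product, each at its lowest located minimum, right-hand side less left-hand side; at neither level is a structure relaxed again: reactants and products stand as optimised at B3LYP-D3(BJ)/def2-SVP; a difference of 1.0 kcal/mol or less is too close to call; above that, the lower reaction energy is the more negative or less positive one; the reaction energies compared are electronic ones, for the gas phase.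

The reaction energies at B3LYP/def2-SVP are -6.5 kcal/mol (the trimethylsilyl member) and -1.8 kcal/mol (the pentafluorophenyl member); the trimethylsilyl member's reaction energy is the lower of the two, by 4.7 kcal/mol.

The trimethylsilyl member's reaction energy at B3LYP-D3(BJ)/def2-SVP amounts to -8.8 kcal/mol, the pentafluorophenyl member's to -3.4 kcal/mol: the trimethylsilyl member is lower in reaction energy by 5.4 kcal/mol.

On paper, the pentafluorophenyl member's reaction forwards and the trimethylsilyl member's backwards add up to an exchange, whose energy is the pentafluorophenyl member's reaction energy less the trimethylsilyl member's.

The trimethylsilyl member's reaction energy shifts by -2.3 kcal/mol between B3LYP/def2-SVP and B3LYP-D3(BJ)/def2-SVP; the pentafluorophenyl member's shifts by -1.6 kcal/mol; the difference was +4.7 kcal/mol and becomes +5.4 kcal/mol: a change of 0.7 kcal/mol.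

In this class, where 399 pairs of 336 reactions are counted, by size, reaction energies shift by 1.0 kcal/mol in the median and differences change by 0.3 kcal/mol; eight in ten differences change by no more than 0.7 kcal/mol; a lower member is named at B3LYP/def2-SVP in 312 pairs; at B3LYP-D3(BJ)/def2-SVP that member stays lower in 297, gives way in 1, and the call is too close in 14; this pair is part of that count.

Looking ahead to the next pair of this class, estimate the difference at B3LYP-D3(BJ)/def2-SVP by the one at B3LYP/def2-SVP; eight times out of ten the two lie within 0.7 kcal/mol; the ranking is kept in 297 of 312 ranked pairs; one reaction energy alone shifts by 1.0 kcal/mol in the median, at least double the 0.3 kcal/mol of a difference; the accuracy of either level is not what these counts test.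

This pair's own difference changes by 0.7 kcal/mol between the two settings, within the rule's 0.7 kcal/mol; the ranking is the same both times: the trimethylsilyl member lies lower at B3LYP/def2-SVP and at B3LYP-D3(BJ)/def2-SVP.

How often such an estimate holds was counted on some computed cases of the class; for further cases it may hold less often.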